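`[H]/N=[C:6](/C)[C:1](=C)[CH:3]=[O:9]`

Make C6-O9, break C6-C1: `[H]/N=[C:6](/C)[C:1](=C)[CH:3]=[O:9]>>[H]/N=[C:6](/C)[O:9][CH:3]=[C:1]=C`. A class means here the same pattern of bonds that form, break or change their order, between the same elements; its members are steps of two public data sets, computed anew.

Note to self on the reactant, `[H]/N=[C:6](/C)[C:1](=C)[CH:3]=[O:9]`: an open-chain enal with an imine carbon on its alpha position, and no ring anywhere. C1 is that alpha carbon. It has three carbon neighbours: C6, C3 and an unlabelled terminal methylene, which is double-bonded to it. C3 is the aldehyde carbon, carrying one hydrogen and the double bond to O9. O9 has no other partner. C6 is the imine carbon, and it has three substituents: a methyl group, a double bond to an unlabelled nitrogen that bears one hydrogen, and the single bond to C1. Reactant and product are isomers, one molecule on each side, with nothing entering or leaving.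

Four bonds change, and all four join labelled atoms. C6-C1 breaks. C6-O9 forms. C1-C3 rises to a double bond. C3-O9 drops to a single bond. So C6 trades one partner for another: C1 on the reactant side, O9 on the product side. At the saddle point the reacting atoms form a ring of four atoms: C6, C1, C3 and O9.

What is new in the product, `[H]/N=[C:6](/C)[O:9][CH:3]=[C:1]=C`: an allene, with C1 double-bonded to both C3 and the methylene, and an oxygen bridge, O9, between C3 and C6. The chain is open, and C6 still bears its methyl group and imine nitrogen.

On geometries from B3LYP-D3(BJ)/def2-SVP throughout: electronic energies in the gas phase, with barriers from the minimum at the reactant end of the path. This step's barrier reads 75.4 kcal/mol at M06-2X/def2-TZVP and 74.8 kcal/mol at ωB97M-V/def2-TZVP, a move by -0.6 kcal/mol. That move has a median of -0.4 kcal/mol in its class (241 steps computed alike) and runs from -1.3 kcal/mol to +0.7 kcal/mol in eight of ten: this step lies inside that span. The class's median move, -0.4 kcal/mol, is small: what counts on a next step of this class computed alike is the allowance: the barrier at M06-2X/def2-TZVP with the median added came within 1.1 kcal/mol of the barrier at ωB97M-V/def2-TZVP in eight of ten or more of these steps. This step's own sum, 75.0 kcal/mol, misses its barrier at ωB97M-V/def2-TZVP by 0.2 kcal/mol: within the allowance; without the median added the miss is 0.6 kcal/mol; this step is itself among the 241 steps counted.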